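Look at this step with me: `c1(-n2nc(c(c2-n2[c:2]([Cl:7])ccc2Cl)C)C(=O)NC2CCCCC2)ccc(c(Cl)c1)Cl.c1c[n-:9]nc1>>[n:9]1(cccn1)-[c:2]1ccc(n1-c1n(-c2ccc(c(Cl)c2)Cl)nc(c1C)C(=O)NC1CCCCC1)Cl.[Cl-:7]`. The forecaster thought the pyrrole ring would be a poor acceptor. What happens here is an attack by an anionic nucleophile at a halogen-bearing aromatic carbon. You have two partners here, the substrate on the left and the pyrazolide beside it. N9 of the pyrazolide forms a bond to C2 of the substrate, and C2-Cl7 breaks to give chloride.

So what would that ring do with an incoming pair of electrons? The forecaster judged the ring electron-rich, and it reasoned that no nitro-type sink would be there to take the charge. Some help was expected from the two ring chlorines and from the pyrazole on the ring nitrogen. The forecaster argued that this pyrazole would sit roughly perpendicular to the ring because of the flanking chlorines and the methyl group. It reasoned that the pyrazole could therefore act only through induction and field effects.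

And the attacking partner? The forecaster judged the pyrazolide a delocalized, moderately weak nucleophile. It expected the twisted aryl group to hinder approach somewhat. The forecaster thought that ion-dipole attraction would stabilize the reactants, and it argued that chloride loss would give only partial relief at the top of the barrier. The forecaster inferred its figure for the barrier from these points.

What about the two changing bonds? The forecaster reasoned that the ring could hold negative charge only once chloride had begun to leave. It expected C2-Cl7 to be clearly stretched at the transition state, and it expected C2-N9 to be well formed but long.

Now turn to the calculation. The neural network potential OrbMol v2 yielded both energies and geometries. Counting starts at the two partners' complex, in gas-phase free energy (298 K and 1 atm, Grimme's treatment of low modes), where nothing else is named.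

How high is the climb? You get a barrier that comes to 20.8 kcal/mol. The blind forecast of 24.0 kcal/mol for the barrier lies 3.2 kcal/mol over the calculated value. Across the whole step, you have a -33.9 kcal/mol reaction energy from one end of the path to the other, the products staying together as one complex. The path started from a single initial conformer.

How far have the two bonds changed? GFN2-xTB yielded charges and Wiberg bond orders. The computation returns a C2-N9 bond order of 0.45 at the saddle, beside a C2-Cl7 bond order of 0.88. And what of the charge on the two partners? The pyrazolide has given up charge at the transition state, and the substrate has taken up charge at the saddle point.

Which lengths go with these bonds? For the forming bond, the optimised structures give C2-N9 measuring 1.40 Å at the end of the path, next to C2-N9 measuring 1.86 Å at the transition state. The guess of 1.85 Å for C2-N9 is 0.01 Å shorter than the calculated value. For the breaking bond, you read C2-Cl7 measuring 1.70 Å at the reactant end, next to C2-Cl7 measuring 1.80 Å in the transition structure. The forecast of 2.15 Å for C2-Cl7 is 0.35 Å longer than the calculated value. The potential imitates ωB97M-V in def2-TZVPD. A fit to DFT on related steps lowered the energy of the saddle point by three tenths of a kcal/mol.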